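What can be read off the drawing before any number is asked for? The reactant is `[H]/[N:6]=[C:9](\[C:5]#N)[C:1](N)=[C:7](N)N`. C9 carries the imine nitrogen N6 and the cyano group, whose carbon is C5. C9 is joined to C1, which bears one amino group. C1 is joined by a double bond to C7, which bears two amino groups. The product is `N#[C:5][C:7](N)(N)[C:1](N)=[C:9]=[NH:6]`. There the cyano group stands on C7. The bond C9-C5 breaks and the bond C7-C5 forms. The bond C1-C7 drops to a single bond, and the bond C1-C9 rises to a double bond. The reacting atoms C5, C9, C1 and C7 make up a ring of four atoms at the transition state, and no second molecule takes part.

What would somebody say who sees only these drawings? The forecaster reasoned, mistakenly, that the amino groups should make C7 a nucleophilic carbon able to attack C5; in fact those on C7 make C1 the more nucleophilic end of the C1-C7 double bond. It reasoned that N6 could take up the charge building on C9 as the old bond loosens. The forecaster thought that this charge separation should make the shift cheaper than a plain shift in a hydrocarbon, and it expected the tight bridging arrangement still to cost something. The forecaster judged the product to be the poorer structure, so it expected a late transition state. From that it inferred that the breaking of C9-C5 would run before the forming of C7-C5. With a single cyclic transition state in mind, it expected the path to run in one stage.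

Two conventions have to be settled before anything is quoted. For the bonds, by bond order is meant the Wiberg bond order in the IAO basis. For the energies, the level is B3LYP-D3(BJ)/def2-SVP in the gas phase and the energies are given in electronic energy, unless something else is named; a barrier is counted from the minimum at the reactant end of the path.

Now the path, from the reactant end. The thing to look at is where C5 stands between its two carbon neighbours. The calculation gives this answer for a point on the way up: at 25% of the stretch of the path in which the bonds change the electronic energy at B3LYP-D3(BJ)/def2-SVP in the gas phase is 57.4 kcal/mol above the minimum at the reactant end of the path, with C7-C5 at 2.48 Å (bond order 0.05), C9-C5 at 1.92 Å (0.62).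

How high is the top? The calculation gives a barrier of 65.5 kcal/mol in electronic energy above the minimum at the reactant end of the path at B3LYP-D3(BJ)/def2-SVP in the gas phase. Energies on the same geometries at a second level give a barrier of 63.3 kcal/mol in electronic energy above the minimum at the reactant end of the path at ωB97M-V/def2-TZVP//B3LYP-D3(BJ)/def2-SVP in the gas phase. On the height: the blind forecast of 32.0 kcal/mol for the barrier in electronic energy above the minimum at the reactant end of the path at B3LYP-D3(BJ)/def2-SVP in the gas phase lies 33.5 kcal/mol under the calculated value.

Where along the bond changes does that top lie? On the position: the blind forecast that the transition state would be late does not hold: judged by how far the bond changes have come, the transition state is central.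

Beyond the top the same two distances are the ones to watch, now on the product side. According to the calculation, at 77% of the stretch of the path in which the bonds change the electronic energy at B3LYP-D3(BJ)/def2-SVP in the gas phase is 58.8 kcal/mol above the minimum at the reactant end of the path, with C7-C5 at 1.95 Å (bond order 0.59), C9-C5 at 2.51 Å (0.05).

Which of the two bonds to C5 moves first? On the sequence: the blind forecast that C9-C5 would change before C7-C5 along the path holds: along the path C7-C5 lags behind C9-C5.

One question is left: is there any pause between the two changes? On the shape of the path: the forecast that the path would run in one stage holds: along the path the bonds change in one stage.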